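Look first at what sits around the reacting atoms. In `C=CC[N+:7](=[CH2:5])[O-:4]` the carbon C5 is a bare methylene end, doubly bonded to N7, which carries the formal positive charge, an allyl group and the negatively charged O4. In `CO[C:1]#[C:8]C` the triple bond joins C1, which bears a methoxy group, to C8, which bears a methyl group. What has to happen? C5-C1 forms and O4-C8 forms, and the product `C=CC[N:7]1[CH2:5][C:1](OC)=[C:8](C)[O:4]1` is a ring of five atoms as drawn, with the allyl group still on nitrogen.

How high would you put the climb from the structures alone? The forecaster reasoned that the barrier should depend on how much both partners must distort and on how well their frontier orbitals suit each other. It thought that the methoxy group pushes electron density toward C8, and it mistakenly judged the pairing of C5 with C1 to be the electronically suited one (C5, the electrophilic end of the nitrone, is better matched with the electron-rich C8), so that on its premise the barrier should lie a little under that of a plain alkyne. The methyl group on C8 was expected to cost only slightly. The forecaster argued that an alkyne must bend a good deal, which should keep the reaction slower than with an alkene. For the reaction energy, the forecaster reasoned that two pi bonds would be traded for two sigma bonds, and it expected a strong release of energy.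

Before any number, the convention: the level is ωB97M-V/def2-TZVP//B3LYP-D3(BJ)/def2-SVP in the gas phase and the energies are given in electronic energy, unless something else is named; a barrier is counted from the complex of the two partners. For this saddle point the calculation gives a barrier in electronic energy above the complex of the two partners at ωB97M-V/def2-TZVP//B3LYP-D3(BJ)/def2-SVP in the gas phase that comes to 18.2 kcal/mol. On the height of the climb, the blind forecast of 13.0 kcal/mol for the barrier in electronic energy above the complex of the two partners at ωB97M-V/def2-TZVP//B3LYP-D3(BJ)/def2-SVP in the gas phase lies 5.2 kcal/mol under the calculated value. The way to the ring ends with a reaction energy in electronic energy between the minima at the two ends of the path at ωB97M-V/def2-TZVP//B3LYP-D3(BJ)/def2-SVP in the gas phase that comes to -49.6 kcal/mol. The blind forecast of -45.0 kcal/mol for the reaction energy in electronic energy between the minima at the two ends of the path at ωB97M-V/def2-TZVP//B3LYP-D3(BJ)/def2-SVP in the gas phase lies 4.6 kcal/mol over the calculated value.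

Now you change the kind of energy and keep the same saddle point. With the vibrations' lowest level included you have a barrier in electronic energy with zero-point energy above the complex of the two partners at ωB97M-V/def2-TZVP//B3LYP-D3(BJ)/def2-SVP in the gas phase that comes to 18.2 kcal/mol. Next comes a barrier in enthalpy above the complex of the two partners at ωB97M-V/def2-TZVP//B3LYP-D3(BJ)/def2-SVP in the gas phase that comes to 17.2 kcal/mol. What is the free energy of activation? It is the difference in free energy between the saddle point and the starting minimum, with thermal and entropic terms included, and it is the quantity that enters a rate expression. Here it appears as a barrier in free energy (harmonic, 1 M) above the complex of the two partners at ωB97M-V/def2-TZVP//B3LYP-D3(BJ)/def2-SVP in the gas phase that comes to 20.8 kcal/mol. Treat the low modes differently and you find a barrier in free energy (low modes after Grimme, 1 M) above the complex of the two partners at ωB97M-V/def2-TZVP//B3LYP-D3(BJ)/def2-SVP in the gas phase that comes to 19.7 kcal/mol.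

What do other levels make of the same geometries? Side by side, the barrier in electronic energy above the complex of the two partners in the gas phase, always with the saddle point and the minima on both sides as optimised at B3LYP-D3(BJ)/def2-SVP, comes to 16.3 kcal/mol at B3LYP-D3(BJ)/def2-SVP, 15.4 kcal/mol at B3LYP-D3(BJ)/6-31G(d), 17.9 kcal/mol at B3LYP-D3(BJ)/def2-TZVP, 19.5 kcal/mol at M06-2X/def2-TZVP and 18.2 kcal/mol at ωB97M-V/def2-TZVP. Against the level of the geometry, going from B3LYP-D3(BJ)/def2-SVP to M06-2X/def2-TZVP//B3LYP-D3(BJ)/def2-SVP, in electronic energy in the gas phase, raises the barrier, counted from the complex of the two partners, by 3.1 kcal/mol. Finally a surrounding medium: going from the gas phase to a conductor-like polarizable continuum model of acetonitrile at B3LYP-D3(BJ)/def2-SVP, in electronic energy, raises the barrier, counted from the complex of the two partners, by 1.6 kcal/mol, and going from the gas phase to the SMD (solvation model based on density) continuum model of toluene at B3LYP-D3(BJ)/def2-SVP, in electronic energy, moves the barrier, counted from the complex of the two partners, by 0.1 kcal/mol, which counts as about the same.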